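`COc1ccccc1[C:3]#[N+:4][N-:1][C:2](C)=[CH2:6]`

In the starting material, C3 carries a benzene ring with a methoxy group on the ring carbon adjacent to the point of attachment. C3 is triply bonded to N4, which bears a formal positive charge. N1, with a formal negative charge, links N4 to C2, and C2 bears a methyl group and a double bond to the methylene end C6. The step as drawn is `COc1ccccc1[C:3]#[N+:4][N-:1][C:2](C)=[CH2:6]>>COc1ccccc1[C:3]1=[N:4][N:1]=[C:2](C)[CH2:6]1`. As drawn, from left to right, this step is a 1,5-electrocyclisation of an N-vinyl nitrile imine. The new bond C3-C6 forms between the carbon bearing the aryl ring and the methylene end. In the same step, C3-N4 drops to a double bond, N1-C2 rises to a double bond and C2-C6 drops to a single bond. The product contains a five-membered ring.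

How high is the saddle point between these two structures? How does that height depend on the kind of energy quoted, and where does the path end? Energies are given in electronic energy at ωB97M-V/def2-TZVP//B3LYP-D3(BJ)/def2-SVP in the gas phase, unless something else is named, and a barrier is counted from the reactant at its lowest located minimum. For the bare electronic energy, the calculation finds a barrier of 15.7 kcal/mol in electronic energy above the reactant at its lowest located minimum at ωB97M-V/def2-TZVP//B3LYP-D3(BJ)/def2-SVP in the gas phase. With zero-point energy included, the step has a barrier of 14.9 kcal/mol in electronic energy with zero-point energy above the reactant at its lowest located minimum at ωB97M-V/def2-TZVP//B3LYP-D3(BJ)/def2-SVP in the gas phase. The enthalpy of activation is the enthalpy of the transition state minus that of the reactant. In enthalpy, the step shows a barrier of 14.3 kcal/mol in enthalpy above the reactant at its lowest located minimum at ωB97M-V/def2-TZVP//B3LYP-D3(BJ)/def2-SVP in the gas phase. Going from electronic energy to enthalpy at B3LYP-D3(BJ)/def2-SVP in the gas phase lowers the barrier, counted from the reactant at its lowest located minimum, by 1.4 kcal/mol. Passing to free energy, the step shows a barrier of 15.7 kcal/mol in free energy (harmonic, 1 atm) above the reactant at its lowest located minimum at ωB97M-V/def2-TZVP//B3LYP-D3(BJ)/def2-SVP in the gas phase. A different treatment of the low modes yields a barrier of 15.4 kcal/mol in free energy (low modes after Grimme, 1 atm) above the reactant at its lowest located minimum at ωB97M-V/def2-TZVP//B3LYP-D3(BJ)/def2-SVP in the gas phase. A change of standard state then yields a barrier of 15.7 kcal/mol in free energy (harmonic, 1 M) above the reactant at its lowest located minimum at ωB97M-V/def2-TZVP//B3LYP-D3(BJ)/def2-SVP in the gas phase. Both changes at once yield a barrier of 15.4 kcal/mol in free energy (low modes after Grimme, 1 M) above the reactant at its lowest located minimum at ωB97M-V/def2-TZVP//B3LYP-D3(BJ)/def2-SVP in the gas phase.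

The path has a reaction energy in electronic energy between the minima at the two ends of the path at B3LYP-D3(BJ)/def2-SVP in the gas phase that comes to -39.4 kcal/mol. The step shows a reaction energy in electronic energy between the minima at the two ends of the path at ωB97M-V/def2-TZVP//B3LYP-D3(BJ)/def2-SVP in the gas phase that comes to -50.1 kcal/mol.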